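Which bonds have to be made here, and which broken? Read them off the drawing: `CC(C)(C)c1ccc[c:9]([N+:1]#[C-:8])c1>>CC(C)(C)c1ccc[c:9]([C:8]#[N:1])c1`.

The step drawn here, read from left to right, is a rearrangement of an isocyanide to a nitrile.

You need one new bond and you lose one old bond: C9-C8 forms and C9-N1 breaks. Take the left side, `[C-:8]#[N+:1][c:9]1cccc(C(C)(C)C)c1`, and ask what you are looking at. You see a benzene ring of six carbons with two substituents. One is a tert-butyl group, a quaternary carbon carrying three methyl groups. The other is the isocyano group, which sits on the ring carbon C9. Where do the two stand relative to each other? Between C9 and the ring carbon holding the tert-butyl group lies one ring carbon with a hydrogen, which makes them meta. The other three ring carbons carry a hydrogen each.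

Which atom of the isocyano group touches the ring? That atom is N1. It is bonded to C9 and, by a triple bond, to C8, and C8 is the outer end of the group, with no further neighbour. Now look at the formal charges: N1 is drawn with a plus, C8 with a minus. Your reacting atoms are therefore three: C9 in the ring, N1 next to it, and C8 at the end.

What is left untouched? The ring, the tert-butyl group and its meta position are drawn alike on both sides, and the triple bond between the two atoms of the group is drawn on both sides too. Both structures hold eleven carbons, one nitrogen and thirteen hydrogens.

And what is new on the right, in `CC(C)(C)c1ccc[c:9]([C:8]#[N:1])c1`? C9 now bears C8, C8 bears N1 as the outer atom of a cyano group, and the formal charges are gone.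

Counted from the reactant at its lowest located minimum; in this class one molecule passes through the saddle point; all at B3LYP-D3(BJ)/def2-SVP, geometries and harmonic frequencies too, as an ideal gas at 298.15 K and 1 atm. A Gibbs free energy of activation adds to the electronic barrier the changes in zero-point energy, thermal enthalpy and, times minus the temperature, entropy. A correction of -1.5 kcal/mol leads from 42.1 kcal/mol in electronic energy to 40.6 kcal/mol in free energy. Over 192 counted reactions of the class: a median of -1.5 kcal/mol, -1.9 kcal/mol to -1.3 kcal/mol for four in five; here it lies inside that range. Among these reactions a correction of -1.5 kcal/mol brought the electronic barrier to the one in free energy, within a margin of 0.4 kcal/mol, in at least four cases in five. Here: 42.1 kcal/mol less 1.5 kcal/mol leaves 40.6 kcal/mol, against 40.6 kcal/mol computed: 0.0 kcal/mol apart, inside the margin.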